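Student: For the step `c1(Cn2c(CC)nc3c2nc(C)cc3C)ccc(cc1)[C@@H]([CH:5]C)c1ccccc1.O=C(OC)[CH:3]=[CH2:2]>>c1c(ccc(c1)[C@@H]([C@@H:5]([CH2:2][CH:3]C(OC)=O)C)c1ccccc1)Cn1c2nc(C)cc(c2nc1CC)C`, which bonds change, and what is the barrier?

Tutor: Let us take the bonds in turn. C5-C2 forms, and that is the one new bond, while no bond breaks. C2-C3 is drawn double on the left and single on the right, so it drops to a single bond. As drawn, the step is an addition of a carbon radical to an alkene that carries an acceptor group.

Now look at what surrounds those atoms. C5 in the substrate is a radical centre with one hydrogen and a methyl group. Its third neighbour is a carbon that bears a hydrogen, a phenyl ring and a second benzene ring, and a methylene group joins that second ring to the fused heterocycle. C2 is the methylene end of the alkene in the methyl acrylate, and C3 carries the ester group. In the product, C3 is drawn as the radical centre, and C5 is bonded to C2.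

Two questions are open at this stage. How close are C5 and C2 in the transition structure? And what length does C2-C3 have there, beside its lengths on the two sides?

The forming bond shows C5-C2 measuring 2.29 Å at the saddle point, set against C5-C2 at 1.55 Å at the product end. The alkene bond offers three pictures: C2-C3 at 1.32 Å at the reactant end, C2-C3 at 1.35 Å at the saddle and C2-C3 at 1.49 Å at the path's product end.

How high, then, is the climb? For the energies, the scale is gas-phase free energy (low modes after Grimme, 298 K, 1 atm), from the partners' complex. Coordinates and energies stem from a neural network potential named OrbMol v2. The addition of C5 to C2 has a barrier of 7.8 kcal/mol. The start is one located arrangement of the partners, in one conformer, which need not be the lowest.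

And where does the step finish? It comes with a -21.2 kcal/mol reaction energy between the two end minima. The potential stands in for ωB97M-V in def2-TZVPD.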